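Let us put the step itself on the board: `CC(=O)/[CH:3]=[N+:4](\C)[CH2-:2].CO/[CH:9]=[CH:7]/C>>CO[C@H:9]1[C@H:3](C(C)=O)[N:4](C)[CH2:2][C@@H:7]1C`.

The forecaster reasoned that the acetyl group on C3 should pull electron density out of its molecule and lower the accepting orbital there. It reasoned that the methoxy group on C9 would push electron density onto the double bond, so the two molecules should make a good match. The forecaster inferred its figure for the barrier from that match. The forecaster thought that the bare methylene at C2 would be the most nucleophilic end of the dipole. The forecaster expected C2 to attack C7 with a contact well developed at the saddle point. The forecaster expected the C3-C9 contact to stay the longer one, with two substituted carbons meeting there. The forecaster concluded that both bonds would still be long and that the saddle point should lie early on the path.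

Now we read the drawing for ourselves. C3 carries the acetyl group, N4 carries a methyl group, C9 carries the methoxy group and C7 carries a methyl group. The step drawn here, read from left to right, is a 1,3-dipolar cycloaddition of an azomethine ylide to an alkene. Partner A is `[CH2-:2]/[N+:4](C)=[CH:3]/C(C)=O`, which bears C2, C3 and N4, and partner B is `C/[CH:7]=[CH:9]/OC`, which bears C7 and C9. Two bonds form, C3-C9 and C2-C7. The product on the right carries a five-membered ring.

We go to the saddle point, which is the endo form, with the acetyl carbonyl group s-cis to the reacting C3-N4 double bond. Endo and exo go by the alkene's methyl group here, and not by its ether group. The calculation locates it with a single imaginary frequency of 396i cm-1. Let us look at how that motion is shared out. Of the stretching of the two forming bonds in the imaginary mode, C3-C9 makes up 27%, and of the stretching of the two forming bonds in the imaginary mode, C2-C7 makes up 73%.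

We take up the contact between the carbons that carry the acetyl and methoxy groups. The optimised structure has a C3-C9 distance of 2.48 Å at the transition state. The forecast of 2.45 Å for C3-C9 was 0.03 Å too short, which counts as a hit. Now the contact at the methylene end of the dipole. Here the saddle point has a C2-C7 distance of 2.19 Å. The forecast of 2.20 Å for C2-C7 was 0.01 Å too long, which counts as a hit. Writing the two side by side on the board, C3-C9 at the transition state, 2.48 Å, is longer than C2-C7, 2.19 Å. At the other end of the path we find a C3-C9 distance of 1.57 Å at the product end of the path and a C2-C7 distance of 1.55 Å.

Charges are IAO charges and bond orders are Wiberg bond orders in the IAO basis, at B3LYP-D3(BJ)/def2-SVP. So how far have the bonds come? The saddle point carries a C3-C9 bond order of 0.24 at the transition state and a C2-C7 bond order of 0.38. C3-C9 has made 26% of its change in bond order, and C2-C7 has made 39% of its change in bond order. On average the two forming bonds stand at 33% of their change in bond order. The blind forecast that the transition state would be early holds: this is an early transition state. Two existing bonds belong on the board as well, and there we note a C9-C7 bond order of 1.47 at the transition state and a C2-N4 bond order of 1.33.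

Next come the charges on the four carbons that meet, each atom taken on its own. For the carbon bearing the acetyl group we have -0.24 e on C3 at the reactant end of the path, then -0.19 e on C3 at the transition state. For the methylene carbon we have -0.28 e on C2 at the reactant end of the path, then -0.20 e on C2 at the transition state. For the carbon with the methoxy group we write 0.06 e on C9 at the reactant end of the path, then 0.04 e on C9 at the transition state. For the carbon with the methyl group we write -0.24 e on C7 at the reactant end of the path, then -0.20 e on C7 at the transition state.

We turn to the two partners and their orbitals. Partner A has the HOMO of partner A at -5.2 eV at B3LYP-D3(BJ)/def2-SVP and the LUMO of partner A at -1.5 eV at B3LYP-D3(BJ)/def2-SVP. Partner B has the HOMO of partner B at -6.0 eV at B3LYP-D3(BJ)/def2-SVP and the LUMO of partner B at 1.1 eV at B3LYP-D3(BJ)/def2-SVP. Pairing each occupied orbital with the other partner's empty one, the gap from the HOMO of partner B to the LUMO of partner A at B3LYP-D3(BJ)/def2-SVP, 4.5 eV, is smaller than the gap from the HOMO of partner A to the LUMO of partner B at B3LYP-D3(BJ)/def2-SVP, 6.3 eV.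

Then we come to energies. The setting, unless another is named: electronic energy, PBE0-D3(BJ)/def2-TZVP//B3LYP-D3(BJ)/def2-SVP, the gas phase, with a barrier measured from the complex of the two partners. What does it cost to bend each partner into its saddle-point shape? The electronic distortion energy of partner A at B3LYP-D3(BJ)/def2-SVP in the gas phase, 11.9 kcal/mol, is larger than that of partner B, 9.0 kcal/mol. Bringing the two into contact in those shapes, we write down an electronic interaction energy of -16.8 kcal/mol between the two distorted partners at the transition state at B3LYP-D3(BJ)/def2-SVP in the gas phase. The whole step, from one minimum to the other, comes with a -39.1 kcal/mol reaction energy in electronic energy between the minima at the two ends of the path at PBE0-D3(BJ)/def2-TZVP//B3LYP-D3(BJ)/def2-SVP in the gas phase.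

And how high is the barrier itself? The barrier in electronic energy above the complex of the two partners in the gas phase, always with the saddle point and the minima on both sides as optimised at B3LYP-D3(BJ)/def2-SVP, comes to 11.5 kcal/mol at B3LYP-D3(BJ)/def2-SVP, 14.4 kcal/mol at B3LYP/6-31G(d), 10.9 kcal/mol at B3LYP-D3(BJ)/6-31G(d), 9.7 kcal/mol at PBE0-D3(BJ)/def2-SVP and 11.1 kcal/mol at PBE0-D3(BJ)/def2-TZVP. The blind forecast of 13.0 kcal/mol for the barrier in electronic energy above the complex of the two partners at PBE0-D3(BJ)/def2-TZVP//B3LYP-D3(BJ)/def2-SVP in the gas phase was 1.9 kcal/mol too high, which counts as a hit.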